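`CC(=O)[N-:2]/[N+:3](C)=[N:8]/C.C/[CH:6]=[CH:5]/C`

Find N8-C6 and N2-C5 in this drawing, the two bonds that have to be made: `CC(=O)[N-:2]/[N+:3](C)=[N:8]/C.C/[CH:6]=[CH:5]/C>>CC(=O)[N:2]1[N:3](C)[N:8](C)[C@@H:6](C)[C@@H:5]1C`. The step drawn here, read from left to right, is a 1,3-dipolar cycloaddition of an azimine to an alkene.

What are you looking at on the left? A chain of three nitrogens, N2, N3 and N8. N2 carries an acetyl group and a formal negative charge. N3, the middle nitrogen, carries a methyl group and a formal positive charge, and a double bond joins it to N8, which has a methyl group of its own. The partner is an alkene, drawn trans, with its double bond between C6 and C5. Each of those carbons bears one methyl group and one hydrogen, so the alkene has only one kind of end. And what has to give way? No bond breaks: N8-N3 drops to a single bond, and C6-C5 drops to a single bond. Where do you end up? In a ring of five atoms, N2, N3, N8, C6 and C5, with no formal charge on any nitrogen. The new bonds sit on the two end nitrogens of the old chain, and N3 is bonded to neither C6 nor C5. Both C6 and C5 are stereocentres in the product as drawn.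

No structure was relaxed in a solvent model: each such model acts on the gas-phase geometries as they are; every barrier here is an electronic energy at B3LYP-D3(BJ)/def2-SVP; a barrier is counted from the separated molecules. For this step the calculation gives a barrier of 3.9 kcal/mol in the gas phase and of 7.2 kcal/mol in a conductor-like polarizable continuum model of acetonitrile: the change of medium shifts the barrier by +3.3 kcal/mol. With 203 steps of this class counted, the shifts centre on a median of +4.1 kcal/mol, with eight of ten inside +1.7 kcal/mol to +6.3 kcal/mol; this step belongs to those counted and lies within that span. Where a further step of this class comes in, add 4.1 kcal/mol to its barrier in the gas phase to estimate the one in the conductor-like model of acetonitrile, in most cases within 2.4 kcal/mol (so far does the span reach from its median); no error of a continuum model is in that margin, only the spread of the shift; at 2.4 kcal/mol the margin is over half of the median's 4.1 kcal/mol: the rule says which way the barrier shifts rather than how far. For the step at hand, 3.9 kcal/mol plus 4.1 kcal/mol gives 8.0 kcal/mol; the barrier computed in the conductor-like model of acetonitrile is 7.2 kcal/mol, and that leaves 0.8 kcal/mol, inside the margin; the barrier in the gas phase, left as it is, lies 3.3 kcal/mol from the value computed in the conductor-like model of acetonitrile.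

How often such an estimate holds was counted on some computed cases of the class; for further cases it may hold less often.

B3LYP-D3(BJ)/def2-SVP puts this step's gas-phase barrier too low: on the same geometries ωB97M-V/def2-TZVP gives 11.0 kcal/mol.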